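A: The forecaster saw only this: `F[B:4](F)[CH2:5]/[CH:3]=[CH:8]/Cl>>F[B:4](F)[C@H:8](Cl)[CH:3]=[CH2:5]`. It thought that boron would walk from C5 across to C8 while the double bond moved over.

B: The step drawn here, read from left to right, is a 1,3-borotropic shift of an allylboron compound.

A: Read the drawing with me. On the left B4 carries two fluorines and sits on C5, and C8 carries the chlorine. On the right B4 sits on C8, which still carries the chlorine, and C5 is the methylene end of a terminal alkene. B4-C8 forms and B4-C5 breaks. C5-C3 rises to a double bond, and C3-C8 drops to a single bond.

B: What transition state did the forecaster have in mind?

A: The forecaster pictured boron bridging the two end carbons of the allyl unit. It reasoned that the empty p orbital on boron would interact with the pi system. It expected B4-C5 and B4-C8 to be partial bonds at the same moment.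

B: Where on the path would that saddle point lie?

A: The forecaster reasoned that the symmetry of the allyl bridge would keep the transition state central.

B: And the two partial bonds?

A: The forecaster expected both to be stretched beyond a normal boron-carbon single bond. It expected the step to be slightly uphill, since the product has a terminal alkene and a secondary carbon bearing both chlorine and boron. It reasoned that this should leave B4-C5 the longer of the two.

B: How high did it think the climb would be?

A: The forecaster reasoned that the fluorine lone pairs would donate into the empty p orbital. It argued that boron should then be less electrophilic than with alkyl groups on it, and that the barrier would be higher for that reason. It thought that the effects of the chlorine on C8 would roughly offset.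

B: Now the calculation. What does the saddle point look like?

A: The optimised structure is a saddle point with a single imaginary frequency of 537i cm-1. The breaking bond starts from B4-C5 measuring 1.57 Å at the reactant end of the path. The saddle point has B4-C5 measuring 1.85 Å at the transition state. The forecast of 2.12 Å for B4-C5 came out 0.27 Å too long.

B: And the forming bond?

A: The path ends with B4-C8 measuring 1.58 Å at the product end of the path. The saddle point has B4-C8 measuring 1.81 Å at the transition state. The forecast of 2.02 Å for B4-C8 came out 0.21 Å too long.

B: What about the look of the transition state?

A: Here by bond order is meant the Wiberg bond order in the IAO basis, by charge the IAO charge, at B3LYP-D3(BJ)/def2-SVP. The boron bonds show a bond order of 0.54 for B4-C8 at the transition state and a bond order of 0.51 for B4-C5. The allyl carbons show a bond order of 1.31 for C5-C3 and a bond order of 1.24 for C3-C8. B4-C8 has made 57% of its change in bond order, and B4-C5 has made 48% of its change in bond order. On average the two forming and breaking bonds stand at 52% of their change in bond order. The blind forecast that the transition state would be central holds: the transition state is central.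

B: Does the motion over the saddle point tell us anything?

A: B4-C8 makes up 47% of the stretching of the two forming and breaking bonds in the imaginary mode, and B4-C5 makes up 53% of the stretching of the two forming and breaking bonds in the imaginary mode. Along the path the bonds change in one stage.

B: Then the energies, please.

A: Take the convention first: barriers are counted from the minimum at the reactant end of the path; unless something else is named they are given in free energy (low modes after Grimme, 1 M), in the gas phase, at ωB97X-D/def2-TZVP//B3LYP-D3(BJ)/def2-SVP. Between the two ends of the path stands a 4.1 kcal/mol reaction energy in free energy (low modes after Grimme, 1 M) between the minima at the two ends of the path at ωB97X-D/def2-TZVP//B3LYP-D3(BJ)/def2-SVP in the gas phase.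

B: What does a continuum around the molecule do?

A: Going from the gas phase to the SMD (solvation model based on density) continuum model of acetonitrile at B3LYP-D3(BJ)/def2-SVP, in electronic energy, lowers the barrier, counted from the reactant at its lowest located minimum, by 1.8 kcal/mol. Going from the gas phase to the SMD (solvation model based on density) continuum model of toluene at B3LYP-D3(BJ)/def2-SVP, in electronic energy, moves the barrier, counted from the reactant at its lowest located minimum, by 1.0 kcal/mol, which counts as about the same.

B: And the height of the barrier itself?

A: Keeping the structures of the saddle point and of the minima on both sides as B3LYP-D3(BJ)/def2-SVP gave them, the barrier in free energy (low modes after Grimme, 1 M) above the minimum at the reactant end of the path in the gas phase is 35.7 kcal/mol at B3LYP-D3(BJ)/def2-SVP, 32.9 kcal/mol at M06-2X/6-311+G(d,p), 31.1 kcal/mol at PBE0-D3(BJ)/def2-SVP, 33.4 kcal/mol at PBE0-D3(BJ)/def2-TZVP and 36.4 kcal/mol at ωB97X-D/def2-TZVP. The blind forecast of 25.0 kcal/mol for the barrier in free energy (low modes after Grimme, 1 M) above the minimum at the reactant end of the path at ωB97X-D/def2-TZVP//B3LYP-D3(BJ)/def2-SVP in the gas phase came out 11.4 kcal/mol too low.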